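`CO[B:1](OC)[CH2:8]/[CH:6]=[CH:2]/C=O`

B1-C2 forms and B1-C8 breaks in `CO[B:1](OC)[CH2:8]/[CH:6]=[CH:2]/C=O>>CO[B:1](OC)[C@H:2](C=O)[CH:6]=[CH2:8]`. The step drawn here, read from left to right, is a 1,3-borotropic shift of an allylboron compound.

The reactant, `CO[B:1]([CH2:8]/[CH:6]=[CH:2]/C=O)OC`, has B1 bonded to three atoms: two oxygens, each belonging to a methoxy group, and the methylene carbon C8. From C8 the chain runs on to C6 and then to C2, with a double bond between C6 and C2, drawn trans. C2 carries a formyl group. The boron therefore stands on one end of the three-carbon allyl unit, and the formyl group stands on the other end.

The product, `[CH2:8]=[CH:6][C@@H:2](C=O)[B:1](OC)OC`, holds the same atoms, joined differently. B1 is bonded to C2 and keeps its two methoxy groups. C2 bears four different groups: the boron, the formyl group, a hydrogen and the vinyl group made up of C6 and C8. It is a stereocentre, drawn with one configuration. C8 is now a terminal methylene carbon, with two hydrogens and its link to C6.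

Four bonds change in the same step. B1-C2 forms. B1-C8 breaks. C8-C6 rises to a double bond. C6-C2 drops to a single bond. The two boron-oxygen bonds and the carbon-oxygen double bond of the formyl group stand unchanged on the two sides as drawn.

What do the reacting atoms bear? B1 carries the two methoxy groups. C8 carries two hydrogens, and C6 carries one hydrogen. C2 carries one hydrogen and the formyl group, which is the one carbon substituent on the allyl unit. In the reactant, the double bond of the formyl group and the double bond between C6 and C2 are linked through one single bond. In the product, C2 stands between the formyl group and the vinyl group. In the transition state, the carbon-oxygen double bond of the formyl group is s-cis to the reacting double bond C6-C2.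

A bond's progress is the share made of its change in Wiberg bond order from end to end of the path; the energies, electronic, in the gas phase, at B3LYP-D3(BJ)/def2-SVP, count from the minimum at the reactant end of the path. 36.9 kcal/mol up to the saddle point, +3.6 kcal/mol from end to end of the path. The saddle point has B1-C2 at 2.02 Å (bond order 0.36) and B1-C8 at 1.95 Å (bond order 0.42). At the saddle point the two forming and breaking bonds have come 48% of their way on the mean; its class, 135 steps computed alike, has a median of 54%, with eight of ten from 49% to 59%: this step lies at the lower edge of that span, within a point of its end. Halved at the median of their reaction energies, +4.5 kcal/mol, these steps show a median of 52% at the saddle points of the less uphill half and of 54% in the other half: 2 points apart, the less uphill half the less far along, but step by step the tie is weak (a correlation of +0.49 between reaction energy and progress; under +0.50): in this class the two halves do not part clearly; this step is of the less uphill half. Three classes, computed alike and ordered by their median reaction energies, each with that median and, behind it, the median of how far the bonds have come at its saddle points: a 1,3-dipolar cycloaddition of a nitrile imine to an alkene, 281 steps: -56.1 kcal/mol, 23%; a cycloreversion of a primary ozonide to a carbonyl oxide and a carbonyl compound, 32 steps: -10.1 kcal/mol, 54%; this step's class, 135 steps: +4.5 kcal/mol, 54%. A next step of this step's class has 5 points to allow for around the class's median: eight of ten or more of its steps keep within that.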